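The ring of atoms in which the bonds change has five members at the saddle point, and the reaction as drawn shows which they are: `C[N:2]=[N+:5]=[N-:8].COC[C:7](C(=O)OC)=[CH2:1]>>COC[C@@:7]1(C(=O)OC)[N:2](C)[N:5]=[N:8][CH2:1]1`.

The step drawn here, read from left to right, is a 1,3-dipolar cycloaddition of an azide to an alkene.

Which molecules come in? The azide is `C[N:2]=[N+:5]=[N-:8]`, methyl azide: a chain of three nitrogens, N2, N5 and N8, with a methyl group on N2. As drawn, N5 bears a positive formal charge and N8 a negative one. The alkene is `COC[C:7](C(=O)OC)=[CH2:1]`. Its double bond runs between C7 and C1.

What sits at the reacting atoms? C1 is a methylene end and bears two hydrogens. C7 bears two groups and no hydrogen: the methyl ester group, joined through its carbonyl carbon, and the methoxymethyl group, joined through its methylene carbon. Both groups therefore stand at one end of the alkene. On the azide, N2 bears the methyl group, while N5 and N8 bear no substituent.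

Which bonds are new? Two bonds form. N2-C7 forms, and it joins the nitrogen with the methyl group to the alkene carbon with the two groups. N8-C1 forms, and it joins the other end of the azide to the methylene end.

What becomes of the bonds already there? N2-N5 drops to a single bond. C7-C1 drops to a single bond. N5-N8 is drawn double on both sides of the arrow, and the formal charges on N5 and N8 are gone in the product.

What comes out? The product is `COC[C@@:7]1(C(=O)OC)[N:2](C)[N:5]=[N:8][CH2:1]1`, a five-membered ring of three nitrogens in a row and two carbons. C7 is now a stereocentre, drawn with a defined configuration, and it bears N2, C1, the ester group and the methoxymethyl group. N2 keeps its methyl group, and C1 is a methylene group of the ring.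

At B3LYP-D3(BJ)/def2-SVP in the gas phase: electronic energies, counted from the complex of the two partners; a bond's progress is the share made of its change in Wiberg bond order between the path's two ends. This step's barrier is 17.8 kcal/mol and its reaction energy -18.7 kcal/mol. The saddle point in numbers: N2-C7 2.18 Å (bond order 0.29) and N8-C1 2.03 Å (bond order 0.43).

There the two forming bonds have come 37% of their way on the mean; in its class, 434 steps computed alike, the median is 35% and eight of ten lie between 26% and 39%: this step lies inside that span. Halved at the median of their reaction energies, -21.0 kcal/mol, these steps show a median of 34% at the saddle points of the more downhill half and of 37% in the other half: in this class the bonds have come less far at the saddle points of the more downhill steps; this step is of the less downhill half. Three classes computed alike, in the order of their median reaction energies, each with that median and with the median of how far the bonds have come at its saddle points: an addition of a singlet carbene to an alkyne (a cyclopropene forms), 45 steps: -66.8 kcal/mol, 26%; this step's class, 434 steps: -21.0 kcal/mol, 35%; a loss of carbon monoxide from a furan-2,3-dione to an alpha-oxoketene, 158 steps: +18.8 kcal/mol, 69%. Eight of ten or more of the steps of this step's class keep within 9 points of its median; allow for as much on a next step of the class; less far the more downhill that next step is.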